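`[CH:3]#[N+:5][CH2-:6].COC[N:4]=[C:7](C)C>>COC[N:4]1[CH2:6][N:5]=[CH:3][C:7]1(C)C`

`[CH:3]#[N+:5][CH2-:6].CC[N:4]=[C:7](C)C>>CC[N:4]1[CH2:6][N:5]=[CH:3][C:7]1(C)C`

The two reactions shown share their class: either one, taken from left to right as drawn, is a 1,3-dipolar cycloaddition of a nitrile ylide to an imine.

One change separates the two structures: the group on N4 is methoxymethyl in the methoxymethyl member and ethyl in the ethyl member. Each group reaches N4 through a methylene carbon, and that carbon carries a methoxy group in the methoxymethyl member and a methyl group in the ethyl member. The left-hand side of each reaction has two separate molecules. One is the nitrile ylide, a chain of C3, N5 and C6, with a triple bond at C3, a formal plus charge on N5 and a formal minus charge on C6. The other is the imine, with N4 doubly bonded to C7 and two methyl groups on C7. The right-hand side has one molecule, with a five-membered ring of N4, C6, N5, C3 and C7. Two bonds form, C3-C7 and C6-N4, and these close the ring. C7-N4 drops to a single bond. The triple bond at C3 is drawn as a double bond to N5, and both formal charges are gone. The changed group sits directly on N4, an atom whose bonds change. On the left-hand side, N4 is the imine nitrogen; on the right-hand side, it is a ring atom bonded to C6 and C7.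

Lower means further towards the negative; at 1.0 kcal/mol or less apart, two reaction energies are too close to call; one definition serves both members: right-hand side less left-hand side, taken between the separate, relaxed molecules of the two sides; neither the kind of energy nor the level changes: each number is an electronic reaction energy at B3LYP-D3(BJ)/def2-SVP; in the solvent model no structure is relaxed again: reactants and products stand as optimised in the gas phase.

The methoxymethyl member's reaction energy in the gas phase amounts to -62.0 kcal/mol, the ethyl member's to -59.2 kcal/mol; the difference comes to 2.8 kcal/mol, and the lower value belongs to the methoxymethyl member.

In a conductor-like polarizable continuum model of acetonitrile the reaction energy of the methoxymethyl member is -58.7 kcal/mol and that of the ethyl member -56.8 kcal/mol; the methoxymethyl member's reaction energy is the lower of the two, by 1.9 kcal/mol.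

The ethyl member's reaction energy less the methoxymethyl member's equals the energy of an exchange on paper, in which the ethyl member's reaction runs forwards and the methoxymethyl member's backwards.

As the medium changes, the methoxymethyl member's reaction energy shifts by +3.3 kcal/mol, the ethyl member's by +2.4 kcal/mol: the difference goes from +2.8 kcal/mol to +1.9 kcal/mol, a change of 0.9 kcal/mol.

From 41 reactions of this class 41 pairs were formed and counted: one reaction energy shifts by 1.6 kcal/mol and a pair's difference by 0.4 kcal/mol (median sizes); in eight pairs out of ten the difference changes by 0.8 kcal/mol at most; ranking is possible in the gas phase for 35 pairs: in the conductor-like model of acetonitrile the ranking comes out the same in 35, opposite in none, too close to call in none; the pairs counted for the class include this pair.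

For one more pair from the class, take the difference in the conductor-like model of acetonitrile to be its value in the gas phase: within 0.8 kcal/mol of that value eight times out of ten; the ranking is kept in 35 of 35 ranked pairs; a difference changes by 0.4 kcal/mol in the median, a reaction energy on its own shifts by 1.6 kcal/mol: at least twice as much; whether the continuum model is right in itself, these counts do not say.

Carried over unchanged, this pair's difference would be off by 0.9 kcal/mol, outside the 0.8 kcal/mol allowed; and the methoxymethyl member keeps the lower reaction energy from the gas phase to the conductor-like model of acetonitrile.

How often such an estimate holds was counted on some computed cases of the class; for further cases it may hold less often.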